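`CC(C)/[N:5]=[C:4](\C)[N-:9][N+:8]#[C:7]C(F)(F)F`

A: The bond to make is C7-N5, across the chain of `CC(C)/[N:5]=[C:4](\C)[N-:9][N+:8]#[C:7]C(F)(F)F>>CC(C)[n:5]1[c:4](C)[n:9][n:8][c:7]1C(F)(F)F`, and no bond is drawn as breaking.

B: What happens to the rest of that chain?

A: On the left, C4-N5 is drawn double, N9-C4 single and C7-N8 triple, with a negative charge on N9 and a positive charge on N8. On the right, N5, C4, N9, N8 and C7 make up a five-membered ring. C4-N5 drops to a single bond, C7-N8 drops to a double bond and N9-C4 rises to a double bond. N5 carries the isopropyl group, C4 the methyl group and C7 the trifluoromethyl group.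

B: The step drawn here, read from left to right, is a ring closure of an N-imidoyl nitrile imine to a 4H-1,2,4-triazole.

A: The saddle point and the minima on both sides were optimised at B3LYP-D3(BJ)/def2-SVP in the gas phase. Every other level here is a single point on those geometries.

B: How high is the barrier, then, and how far does the number shift from level to level?

A: What follows is electronic energy at B3LYP-D3(BJ)/def2-SVP in the gas phase, with each barrier counted from the reactant at its lowest located minimum, wherever nothing else is named. Let us take the shifts ahead of the barriers. Going from B3LYP-D3(BJ)/def2-SVP to B3LYP/6-31G(d)//B3LYP-D3(BJ)/def2-SVP, in electronic energy in the gas phase, moves the barrier, counted from the reactant at its lowest located minimum, by 0.9 kcal/mol: the two values count as about the same.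

B: And the second level on that basis set?

A: Going from B3LYP-D3(BJ)/def2-SVP to B3LYP-D3(BJ)/6-31G(d)//B3LYP-D3(BJ)/def2-SVP, in electronic energy in the gas phase, moves the barrier, counted from the reactant at its lowest located minimum, by 0.9 kcal/mol: the two values count as about the same.

B: Now a different functional, on a different basis set.

A: Going from B3LYP-D3(BJ)/def2-SVP to PBE0-D3(BJ)/def2-TZVP//B3LYP-D3(BJ)/def2-SVP, in electronic energy in the gas phase, raises the barrier, counted from the reactant at its lowest located minimum, by 1.2 kcal/mol.

B: Two levels remain, each with its own basis set.

A: Going from B3LYP-D3(BJ)/def2-SVP to ωB97X-D/6-311+G(d,p)//B3LYP-D3(BJ)/def2-SVP, in electronic energy in the gas phase, moves the barrier, counted from the reactant at its lowest located minimum, by 0.2 kcal/mol: the two values count as about the same. For the last of them, going from B3LYP-D3(BJ)/def2-SVP to ωB97X-D/def2-TZVP//B3LYP-D3(BJ)/def2-SVP, in electronic energy in the gas phase, moves the barrier, counted from the reactant at its lowest located minimum, by 0.7 kcal/mol: the two values count as about the same.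

B: What are the barriers themselves, in the same order?

A: On the geometries optimised at B3LYP-D3(BJ)/def2-SVP, the saddle point's and those of the minima on both sides, the barrier in electronic energy above the reactant at its lowest located minimum in the gas phase comes to 3.6 kcal/mol at B3LYP-D3(BJ)/def2-SVP, 4.5 kcal/mol at B3LYP/6-31G(d), 2.7 kcal/mol at B3LYP-D3(BJ)/6-31G(d), 4.8 kcal/mol at PBE0-D3(BJ)/def2-TZVP, 3.8 kcal/mol at ωB97X-D/6-311+G(d,p) and 4.3 kcal/mol at ωB97X-D/def2-TZVP.

B: And what does the step give from reactant to product, level by level?

A: The geometry's own level gives a -62.7 kcal/mol reaction energy at B3LYP-D3(BJ)/def2-SVP in the gas phase, in electronic energy, between the reactant and the product, each at its lowest located minimum. Next in the order stands a -61.4 kcal/mol reaction energy at B3LYP/6-31G(d)//B3LYP-D3(BJ)/def2-SVP in the gas phase, in electronic energy, between the reactant and the product, each at its lowest located minimum. With that basis set the second level gives a -64.8 kcal/mol reaction energy at B3LYP-D3(BJ)/6-31G(d)//B3LYP-D3(BJ)/def2-SVP in the gas phase, in electronic energy, between the reactant and the product, each at its lowest located minimum. The ring closure then comes out with a -66.3 kcal/mol reaction energy at PBE0-D3(BJ)/def2-TZVP//B3LYP-D3(BJ)/def2-SVP in the gas phase, in electronic energy, between the reactant and the product, each at its lowest located minimum. The remaining pair opens with a -69.4 kcal/mol reaction energy at ωB97X-D/6-311+G(d,p)//B3LYP-D3(BJ)/def2-SVP in the gas phase, in electronic energy, between the reactant and the product, each at its lowest located minimum. The list closes with a -68.3 kcal/mol reaction energy at ωB97X-D/def2-TZVP//B3LYP-D3(BJ)/def2-SVP in the gas phase, in electronic energy, between the reactant and the product, each at its lowest located minimum.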